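A: Here is the step: `n1cc(ccc1-n1nc([c:9]c1OC[CH:5]=[CH2:6])-c1ccccc1)N>>c1c(N)cnc(c1)-n1nc([c:9]2[C@H:5](COc12)[CH2:6])-c1ccccc1`. C9 is a pyrazole ring carbon that carries the unpaired electron. One neighbour of C9 bears the phenyl group, and the other bears the oxygen of the allyl ether. C5 is the internal alkene carbon of the allyl group, and C6 is its terminal methylene.

B: Which bonds change?

A: C5-C9 forms, and C6-C5 becomes a single bond. In the product the unpaired electron stands on C6. The drawing shows a five-membered ring closure by an aryl radical on an allyl group.

B: What would one expect from these structures alone?

A: The forecaster reasoned that an orbital of high s character makes such a radical very reactive. It thought that a strong carbon-carbon bond replacing a weak pi bond should give an early transition state and a low barrier. It also reasoned that the wider exterior angles of a five-membered ring would force the short tether to stretch. The forecaster expected this to raise the barrier above that of a benzene-based radical.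

B: And the forming bond?

A: The forecaster concluded that C5-C9 should remain long at an early transition state, perhaps slightly shorter than usual because the tether is tight.

B: What does the optimised transition state look like?

A: It has C5-C9 at 2.26 Å in the transition structure and a C6-C5 distance of 1.35 Å at the saddle. The reactant has a C6-C5 length of 1.32 Å at the reactant end of the path.

B: And the forming bond's verdict?

A: For that distance, the blind forecast of 2.28 Å for C5-C9 at the saddle point was 0.02 Å too long. The product has C5-C9 measuring 1.51 Å at the product end and a C6-C5 distance of 1.48 Å at the end of the path.

B: What is the barrier?

A: Note first that values are gas-phase electronic energy, measured from the reactant-side minimum. The origin of the energies and geometries is the neural network potential OrbMol v2. The computation finds a 3.3 kcal/mol barrier. The blind guess of 8.0 kcal/mol for the barrier lay 4.7 kcal/mol too high. The barrier comes from one starting conformer.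

B: Where does the step finish?

A: The product lies at a -31.1 kcal/mol reaction energy from the first minimum to the last. The potential approximates ωB97M-V/def2-TZVPD.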